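In the nitrile sulfide `O=[N+]([O-])c1cccc([C:8]#[N+:1][S-:9])c1`, C8 carries a benzene ring with a nitro group in the meta position, N1 stands between C8 and S9, and S9 is the terminal atom. N1 bears the formal positive charge of this unit and S9 the formal negative charge. In the alkyne `C[C:3]#[C:7]Br`, C3 bears a methyl group and C7 a bromine atom. The reaction as drawn is `O=[N+]([O-])c1cccc([C:8]#[N+:1][S-:9])c1.C[C:3]#[C:7]Br>>C[c:3]1[c:8](-c2cccc([N+](=O)[O-])c2)[n:1][s:9][c:7]1Br`. As drawn, from left to right, this step is a 1,3-dipolar cycloaddition of a nitrile sulfide to an alkyne. Two bonds form, C8-C3 and S9-C7. The drawn product `C[c:3]1[c:8](-c2cccc([N+](=O)[O-])c2)[n:1][s:9][c:7]1Br` has a five-membered ring of C3, C8, N1, S9 and C7, with the methyl group on C3, the benzene ring on C8 and the bromine atom on C7.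

The saddle point and the minima on both sides were optimised at B3LYP-D3(BJ)/def2-SVP, and every other level here is a single point on those structures. How high is the barrier of this step, and what is its reaction energy? How far do these numbers differ from level to level? Energies are given in electronic energy at B3LYP-D3(BJ)/def2-SVP in the gas phase, unless something else is named, and a barrier is counted from the separated molecules. For the optimised structures, the calculation arrives at a 10.9 kcal/mol barrier in electronic energy above the separated molecules at B3LYP-D3(BJ)/def2-SVP in the gas phase. The same two sides of the step are separated by a -82.4 kcal/mol reaction energy in electronic energy between the separate, relaxed molecules of the two sides at B3LYP-D3(BJ)/def2-SVP in the gas phase.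

The first single point uses B3LYP/6-31G(d). What barrier and what reaction energy does it return? On these structures the step has a 20.0 kcal/mol barrier in electronic energy above the separated molecules at B3LYP/6-31G(d)//B3LYP-D3(BJ)/def2-SVP in the gas phase. For the overall change, this single point yields a -73.7 kcal/mol reaction energy in electronic energy between the separate, relaxed molecules of the two sides at B3LYP/6-31G(d)//B3LYP-D3(BJ)/def2-SVP in the gas phase. How does that barrier stand beside the one from the optimisation? Set against B3LYP-D3(BJ)/def2-SVP, B3LYP/6-31G(d)//B3LYP-D3(BJ)/def2-SVP raises the barrier, counted from the separated molecules, by 9.1 kcal/mol, both in electronic energy in the gas phase.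

The second single point uses PBE0-D3(BJ)/def2-TZVP, a different functional and a different basis set. Which numbers belong to it? Here the step has a 12.4 kcal/mol barrier in electronic energy above the separated molecules at PBE0-D3(BJ)/def2-TZVP//B3LYP-D3(BJ)/def2-SVP in the gas phase. For the overall change, the calculation yields a -91.9 kcal/mol reaction energy in electronic energy between the separate, relaxed molecules of the two sides at PBE0-D3(BJ)/def2-TZVP//B3LYP-D3(BJ)/def2-SVP in the gas phase. And its barrier beside the one from the optimisation? Set against B3LYP-D3(BJ)/def2-SVP, PBE0-D3(BJ)/def2-TZVP//B3LYP-D3(BJ)/def2-SVP raises the barrier, counted from the separated molecules, by 1.5 kcal/mol, both in electronic energy in the gas phase.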